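`c1cc(-c2ccncc2)cc([C:8]2=[CH:5][C:1](=[O:10])[C:9](=[O:3])[O:4]2)c1`

Two bonds have to break, O4-C9 and C9-C1, and none forms between atoms that were apart: `c1cc(-c2ccncc2)cc([C:8]2=[CH:5][C:1](=[O:10])[C:9](=[O:3])[O:4]2)c1>>c1cc(-c2ccncc2)cc([C:8]([CH:5]=[C:1]=[O:10])=[O:4])c1.[C-:9]#[O+:3]`.

The step drawn here, read from left to right, is a loss of carbon monoxide from a furan-2,3-dione to an alpha-oxoketene.

On the left stands one molecule, `[O:10]=[C:1]1[CH:5]=[C:8](c2cccc(-c3ccncc3)c2)[O:4][C:9]1=[O:3]`, with a five-membered ring built from C8, C5, C1, C9 and O4. O4 is the ring oxygen, bonded to C8 on one side and to C9 on the other. C9 is a carbonyl carbon with O3 as its oxygen, and its neighbour C1 is a second carbonyl carbon, with O10 as its oxygen. The ring's one carbon-carbon double bond is C5-C8. C5 carries a single hydrogen. C8 carries a phenyl ring, which has a pyridine ring at its meta position, attached through the pyridine carbon opposite the nitrogen.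

On the right stand two molecules. The small one, `[C-:9]#[O+:3]`, is carbon monoxide, made of C9 and O3, and it is drawn with a formal negative charge on C9 and a formal positive charge on O3. C9-O3 is drawn double in the ring and triple in carbon monoxide. The other molecule, `[O:10]=[C:1]=[CH:5][C:8](=[O:4])c1cccc(-c2ccncc2)c1`, is an open chain. O4 is now a ketone oxygen, as O4-C8 rises to a double bond. C5-C8 drops to a single bond, and C1-C5 rises to a double bond. C1 then stands between two double bonds, one to C5 and one to O10, and it is the end of the chain.

In this class one molecule becomes two; for both reaction energies the reactant side's energy is taken off the product side's: a difference between the separate, relaxed molecules of the two sides; a single level serves throughout, B3LYP-D3(BJ)/def2-SVP in the gas phase, for geometries and harmonic frequencies too. The correction of this step is -4.4 kcal/mol: its reaction energy is 22.0 kcal/mol in electronic energy and 17.6 kcal/mol with zero-point energy. The correction is a change in zero-point energy, the energy that every vibration keeps even at absolute zero: two molecules made from one have fewer vibrations together than the one had. Over 8,144 computed steps of every class in which one molecule becomes two (up to 24 non-hydrogen atoms), around a median of -3.8 kcal/mol, four in five of the corrections lie from -5.0 kcal/mol to -2.4 kcal/mol; for a step whose class is not counted, that gives: electronic reaction energy less 3.8 kcal/mol, margin 1.4 kcal/mol. In this one class 350 steps are counted: median correction -4.3 kcal/mol, four fifths of them between -4.5 kcal/mol and -3.9 kcal/mol; the step told here stands inside that range. Knowing the class sharpens the estimate: take 4.3 kcal/mol off the electronic reaction energy of a further step to reach the one with zero-point energy, margin 0.4 kcal/mol (how far that range reaches from its median); the margins told here describe the correction's spread, not the reaction energy's accuracy. For this step the count of molecules alone leads to 18.2 kcal/mol, the calculation to 17.6 kcal/mol: a gap of 0.6 kcal/mol, inside the count's margin of 1.4 kcal/mol. Worked with the class's median, 22.0 kcal/mol less 4.3 kcal/mol comes to 17.7 kcal/mol, 0.1 kcal/mol from the computed 17.6 kcal/mol, inside the class's margin of 0.4 kcal/mol; of the two the class's rule lands nearer. This step's electronic reaction energy is better taken from ωB97M-V/def2-TZVP, which on the same geometries gives +14.0 kcal/mol.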